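Start with the groups on the reacting atoms, here in the reaction as drawn: `CC[CH:8]=[N+:3]=[N-:6].CC[C:2](C)=[S:9]>>CC[C@@H:8]1[N:3]=[N:6][C@:2](C)(CC)[S:9]1`. Partner A is `CC[CH:8]=[N+:3]=[N-:6]`, which bears N3, N6 and C8, and partner B is `CC[C:2](C)=[S:9]`, which bears C2 and S9. You can see that C8 carries an ethyl group and one hydrogen, while N3 and N6 carry no carbon group at all. On the other side, C2 bears an ethyl group and a methyl group, and S9 is bonded to C2 alone.

As drawn, from left to right, this step is a 1,3-dipolar cycloaddition of a diazo compound to a thiocarbonyl group.

What has to happen? Two bonds form, C8-S9 and N6-C2, and the atoms C8, N3, N6, C2 and S9 close a five-membered ring. C8-N3 drops to a single bond, and S9-C2 drops to a single bond. Between N3 and N6 the drawing shows a double bond on both sides. Now ask yourself a few things. Do the two new bonds form in step, or does one run ahead? Which partner hands electrons to the other? How high is the climb, and where does the step end?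

Go to the saddle point, and for what comes next, by bond order is meant the Wiberg bond order in the IAO basis, by charge the IAO charge, at B3LYP-D3(BJ)/def2-SVP. The optimised structure has C8-S9 at 2.52 Å and N6-C2 at 2.25 Å at the transition state. In the product ring you find C8-S9 measuring 1.84 Å at the product end of the path and N6-C2 measuring 1.48 Å.

Which of the two new bonds has come further? The bond order of C8-S9 at the transition state, 0.29, and that of N6-C2, 0.29, are about the same, and at the transition state, C8-S9 and N6-C2 are about equally far along. Along the path C8-S9 and N6-C2 change together, and the path has a single stage. How far along is the event as a whole? The two forming bonds have made 28% of their change in bond order on average at the transition state, and this is an early transition state. And the bonds that lose order? The saddle point holds a bond order of 1.35 for C8-N3 at the transition state, a bond order of 1.54 for S9-C2 and a bond order of 2.26 for N3-N6.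

The motion across this point involves stretching of the two forming bonds, with a single imaginary frequency of 291i cm-1. How do they share it? Of the stretching of the two forming bonds in the imaginary mode, N6-C2 makes up 63%.

Now the electrons. Partner A has given up 0.17 e of charge at the transition state, and partner B has taken up 0.17 e of charge at the transition state.

That brings you to the energies, and the level is ωB97M-V/def2-TZVP//B3LYP-D3(BJ)/def2-SVP in the gas phase and the energies are given in electronic energy, unless something else is named; a barrier is counted from the complex of the two partners. How high is the climb? The calculation gives a barrier in electronic energy above the complex of the two partners at ωB97M-V/def2-TZVP//B3LYP-D3(BJ)/def2-SVP in the gas phase that comes to 6.7 kcal/mol. And where does the step end? The path closes with a reaction energy in electronic energy between the minima at the two ends of the path at ωB97M-V/def2-TZVP//B3LYP-D3(BJ)/def2-SVP in the gas phase that comes to -34.5 kcal/mol.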